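In `C[C:8]1([CH:4]=[CH2:7])N[C:1]1(N)[CH2:9]N>>C/[C:8](N/[C:1](N)=[CH:9]\N)=[CH:4]/[CH3:7]` C7-H9 forms, C9-H9 breaks and C1-C8 breaks. The steps classed with this one are steps that start from one molecule, taken from two public data sets and computed anew; they share one pattern of bonds with it: a carbon-hydrogen bond forms, a carbon-carbon bond breaks, a carbon-hydrogen bond breaks, two carbon-carbon single bonds become double bonds and a carbon-carbon double bond becomes a single bond. Membership goes by the changing bonds and by which of them share an atom, not by what else the molecule bears; the largest member has 10 non-hydrogen atoms. The reactant `[CH2:7]=[CH:4][C:8]1(C)N[C:1]1(N)[CH2:9]N` is an aziridine: a three-membered ring of C1, C8 and a nitrogen that bears one hydrogen. C8 carries a methyl group and a vinyl group, whose inner carbon is C4 and whose terminal methylene carbon is C7. C1 carries an amino group and the side-chain carbon C9, a methylene carbon with an amino group of its own. H9 is one of the two hydrogens on C9. The ring opens at C1-C8, with its nitrogen still attached to both C1 and C8. C1-C9 rises to a double bond, C8-C4 rises to a double bond, and C7-C4 drops to a single bond. At the saddle point the reacting atoms C1, C8, C4, C7, H9 and C9 form a ring of six atoms. The product `[CH3:7]/[CH:4]=[C:8](/C)N/[C:1](N)=[CH:9]\N` is an open chain in which that nitrogen links two alkene units. C9 now bears one hydrogen beside its amino group, and C7 is a methyl group on C4. The two barriers told here count from the minimum at the reactant end of the path; in this class one molecule passes through the saddle point; all at B3LYP-D3(BJ)/def2-SVP, geometries and harmonic frequencies too, as an ideal gas at 298.15 K and 1 atm. The Gibbs free energy of activation is the electronic barrier plus the changes in zero-point energy and thermal enthalpy, plus the entropy term, which is minus the temperature times the change in entropy. For this step the calculation gives 27.8 kcal/mol in electronic energy and 25.7 kcal/mol in free energy: its correction is -2.1 kcal/mol. Over 41 counted steps of the class: a median correction of -3.9 kcal/mol, -5.4 kcal/mol to -2.7 kcal/mol for four in five; this step's correction lies over that range. The rule to carry over: electronic barrier less 3.9 kcal/mol gives the barrier in free energy, within 1.5 kcal/mol for at least four in five counted steps. What the median correction gives here, 23.9 kcal/mol, misses the computed 25.7 kcal/mol by 1.8 kcal/mol: outside the margin. With the geometries unchanged, a better level, ωB97M-V/def2-TZVP, gives this step an electronic barrier of 39.1 kcal/mol.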